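Which bonds change in the step `CC(C)[C@H:7]([CH:6]=[CH2:2])[S:1][C:9]#[N:4]>>CC(C)/[CH:7]=[CH:6]/[CH2:2][N:4]=[C:9]=[S:1]`, and what sits at its reacting atoms?

The step drawn here, read from left to right, is a [3,3]-sigmatropic rearrangement of an allylic cyanate or thiocyanate to an isocyanate or isothiocyanate.

In the reactant, C7 carries an isopropyl group, one hydrogen and the sulfur S1, and it is a stereocentre. Next to it stands a vinyl group, with C6 bound to C7 and C2 as the methylene end. S1 bears the cyano group, in which C9 is triple-bonded to N4. The new bond N4-C2 forms at that methylene end, and S1-C7 breaks. C9-S1 rises to a double bond, N4-C9 drops to a double bond, C7-C6 rises to a double bond, and C6-C2 drops to a single bond. At the saddle point, S1, C9, N4, C2, C6 and C7 form a ring of six atoms. The product has its C7-C6 double bond drawn trans, with the isopropyl group on C7 and the methylene carbon C2 on C6.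

Every structure stays as optimised in the gas phase; a solvent model changes the energy alone; barriers are told in electronic energy, at B3LYP-D3(BJ)/def2-SVP; as its zero a barrier has the reactant at its lowest located minimum. For this step the calculation gives a barrier of 15.8 kcal/mol in a conductor-like polarizable continuum model of acetonitrile and of 14.6 kcal/mol in the SMD (solvation model based on density) continuum model of acetonitrile; the shift with the change of model is -1.2 kcal/mol. Among the steps counted for the class, 384 in all, the shifts centre on a median of -0.7 kcal/mol, with eight of ten inside -1.3 kcal/mol to -0.3 kcal/mol; this step belongs to those counted and lies within that span. Where a further step of this class comes in, take 0.7 kcal/mol off the value in the conductor-like model of acetonitrile, and the result estimates that step's barrier in the SMD model of acetonitrile, plus or minus 0.6 kcal/mol, the farthest that the span runs from its median; the margin tells how well the one model's barrier can stand in for the other's, nothing on either model's accuracy; the margin of this class is larger than half of its median shift (0.6 kcal/mol against 0.7 kcal/mol): in eight of ten counted steps the barrier shifts the same way, by -1.3 kcal/mol at one end and -0.3 kcal/mol at the other. Worked through for this step, 15.8 kcal/mol less 0.7 kcal/mol equals 15.1 kcal/mol; the barrier computed in the SMD model of acetonitrile is 14.6 kcal/mol; the gap, 0.5 kcal/mol, lies inside the margin; with nothing taken off the gap would be 1.2 kcal/mol. On the same geometries the more reliable ωB97M-V/def2-TZVP puts this step's gas-phase barrier 8.3 kcal/mol higher than B3LYP-D3(BJ)/def2-SVP does.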